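The reacting atoms stand on either side of a positively charged nitrogen, as the drawn reaction shows: `C=[C-:2][N@+:5](C)(NC)[C:9](=C)C>>C=[C:2]([C:9](=C)C)[N:5](C)NC`. A carbon-carbon bond forms and a carbon-nitrogen bond breaks: this step and the other members of its class, steps that start from one molecule, taken from a public data set and computed anew, share this pattern of bonds. In the steps of one class the same bonds change and the same ones share an atom; the members have at most 10 non-hydrogen atoms. The reactant is one overall neutral molecule with opposite formal charges on two neighbouring atoms. N5 bears the positive charge and four substituents: a methyl group, a methylamino group, and the two carbons C2 and C9. C2 bears the negative charge; it has no hydrogen, and it is doubly bonded to a methylene end and singly bonded to N5. C9, the other alkene carbon on N5, is doubly bonded to its own methylene end and also bears a methyl group. The two reacting carbons are linked through N5 alone, and the changes take place within the chain C2, N5, C9. In the one step, C2-C9 forms and N5-C9 breaks. The product is an open-chain diene whose new carbon-carbon single bond joins its two inner alkene carbons, C2 and C9. C2, now formally neutral, bears N5, C9 and its methylene end. N5, neutral as well, now bears three substituents. B3LYP-D3(BJ)/def2-SVP, gas phase, for energies, geometries and harmonic frequencies alike; in this class one molecule passes through the saddle point, and both barriers count from the minimum at the reactant end of the path. To the electronic barrier is added the change in zero-point energy, the energy that a molecule's vibrations keep even at absolute zero. -1.7 kcal/mol: that is the correction of this step, whose barrier is 22.2 kcal/mol in electronic energy and 20.5 kcal/mol with zero-point energy. 135 of this class's steps give a median correction of -1.7 kcal/mol; their middle four fifths span -2.8 kcal/mol to -1.0 kcal/mol; the step told here lies inside that range. To estimate a further step of this class, take 1.7 kcal/mol off its electronic barrier and expect to be within 1.1 kcal/mol, as for at least four in five counted steps. Applied here the rule yields 20.5 kcal/mol, the calculation 20.5 kcal/mol; that leaves 0.0 kcal/mol, which is inside the margin.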